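Before trusting any number, look at what the drawing itself shows: `C(C)c1c(c2c(nc(O)c(O)n2)cc1)C[N:1](C)CC(O)=O.C=C[CH2:9][Br:7]>>C=C[CH2:9][N@@+:1](C)(CC(=O)O)Cc1c(CC)ccc2nc(O)c(O)nc12.[Br-:7]`. In the substrate, N1 carries three carbon groups: a methyl group, a methylene bearing a carboxylic acid group, and a methylene joined to a fused ring system. The ring carbon next to that attachment bears an ethyl group. In the allyl bromide, C9 carries Br7, two hydrogens and a vinyl group. Two bonds change: N1-C9 forms and C9-Br7 breaks. In the products, N1 bears a formal positive charge and Br7 stands alone as bromide.

What happens here is an SN2 attack on an alkyl halide by a tertiary amine.

What has to be known about the transition state? First, the distances between the three reacting atoms. The optimised structure has 1.97 Å for N1-C9 and 2.62 Å for C9-Br7 in the transition state. A distance means little without a reference, so what are the bonds at the two sides of the step? The reactant side has C9-Br7 measuring 1.96 Å at the reactant end of the path, and the product side has N1-C9 at 1.53 Å at the path's product end.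

How much bonding do those transition-state distances represent? Here GFN2-xTB supplied both the charges and the Wiberg bond orders. The computation finds an N1-C9 bond order of 0.37 in the transition structure, beside a C9-Br7 bond order of 0.41.

Which partner supplies the electrons? The substrate has given up charge at the transition state, and the allyl bromide has taken up charge at the transition state.

One question is left, and it needs a stated footing: the measure is gas-phase electronic energy, from the separate molecules, if nothing else is said. Structures and energies stem from OrbMol v2, which is a neural network potential. How high is this step? The computation returns a 24.6 kcal/mol barrier. The barrier comes from one initial conformer. The potential stands in for ωB97M-V in def2-TZVPD.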